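Question: what happens, bond by bond, in the step `C[C:5]#[N+:8][N-:6]c1ccccc1.FC(F)(F)[C:4]#[N:1]>>C[c:5]1[n:8][n:6](-c2ccccc2)[c:4](C(F)(F)F)[n:1]1`, and how high is its barrier?

Answer: C5-N1 and N6-C4 are the two bonds that have to form, and as drawn no bond has to break. C5 and N8 stay joined, and so do N1 and C4. The product holds a five-membered ring with three nitrogen atoms. A methyl group sits on C5, a phenyl group on N6 and a trifluoromethyl group on C4. In the left-hand molecule C5 is drawn with a triple bond to a positive N8, and N8 is joined to a negative N6. In the right-hand molecule C4 is drawn with a triple bond to N1. As drawn, from left to right, this step is a 1,3-dipolar cycloaddition of a nitrile imine to a cyano group. Partner A is `C[C:5]#[N+:8][N-:6]c1ccccc1`, which bears C5, N6 and N8, and partner B is `[N:1]#[C:4]C(F)(F)F`, which bears N1 and C4.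

Several questions stand open. How far have the new bonds come at the saddle point, and has one of them come further than the other? What does it cost to bend each partner into shape? How high is the barrier, and where does the step end?

Start with the geometry. The optimised structure has 2.24 Å for C5-N1 and 2.22 Å for N6-C4 at the transition state. Against that stand a C5-N1 distance of 1.37 Å at the product end of the path and an N6-C4 distance of 1.37 Å.

Distances alone leave open how much bonding is present, and bond orders take up that question. Bond orders are Wiberg bond orders in the IAO basis and charges are IAO charges, at B3LYP-D3(BJ)/def2-SVP. The new bonds show a C5-N1 bond order of 0.20 at the transition state and an N6-C4 bond order of 0.23. The bonds that the partners bring along show a C5-N8 bond order of 2.18 and an N1-C4 bond order of 2.63. C5-N1 stands at 15% of its change in bond order, and N6-C4 stands at 18% of its change in bond order. Which of the two has come further? N6-C4 and C5-N1 are about equally far along at the transition state, with a synchronicity of 0.93 at the transition state. For the step as a whole, the two forming bonds have made 16% of their change in bond order on average at the transition state, and the saddle point is early. Along the path the bonds change in one stage.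

Which pairing of occupied and empty frontier orbitals lies closer in energy? The gap from the HOMO of partner A to the LUMO of partner B at B3LYP-D3(BJ)/def2-SVP, 4.5 eV, is smaller than the gap from the HOMO of partner B to the LUMO of partner A at B3LYP-D3(BJ)/def2-SVP, 9.7 eV.

Now to the energies, where unless something else is named, an energy here is a free energy (harmonic, 1 atm) at ωB97M-V/def2-TZVP on geometries from B3LYP-D3(BJ)/def2-SVP in the gas phase and a barrier is counted from the separated molecules. What does bending each partner into its shape at the saddle point cost? The electronic distortion energy of partner B at B3LYP-D3(BJ)/def2-SVP in the gas phase, 5.5 kcal/mol, is smaller than that of partner A, 11.1 kcal/mol. Set against that cost stands an electronic interaction energy of -19.7 kcal/mol between the two distorted partners at the transition state at B3LYP-D3(BJ)/def2-SVP in the gas phase.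

How high is the barrier? The calculation gives a barrier of 13.1 kcal/mol at ωB97M-V/def2-TZVP//B3LYP-D3(BJ)/def2-SVP in the gas phase, in free energy (harmonic, 1 atm), above the separated molecules. And where does the step end? Its end lies at a reaction energy of -70.7 kcal/mol at ωB97M-V/def2-TZVP//B3LYP-D3(BJ)/def2-SVP in the gas phase, in free energy (harmonic, 1 atm), between the separate, relaxed molecules of the two sides.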